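`O=[c:9]1[o:5][n:7][c:4](-[c:3]2ccccc2Cc2ccccc2)[o:2]1>>O=[C:9]=[O:5].c1ccc(Cc2cccc[c:3]2[N:7]=[C:4]=[O:2])cc1`

`O=[c:9]1[o:5][n:7][c:4](-[c:3]2ccccc2C(F)(F)F)[o:2]1>>O=[C:9]=[O:5].FC(F)(F)c1cccc[c:3]1[N:7]=[C:4]=[O:2]`

The two reactions drawn here belong to one class: read from left to right, each is a loss of carbon dioxide from a dioxazolone to an isocyanate (the Lossen type).

Both reactions start from a dioxazolone, a five-membered ring of two carbons, two oxygens and one nitrogen, with a carbonyl oxygen outside the ring and a benzene ring as substituent. Going round the ring, C4 is bonded to O2, O2 to C9, C9 to O5, O5 to N7, and N7 back to C4. C9 bears the carbonyl oxygen, and C4 bears the benzene ring through C3. The bond changes are the same in the benzyl member and the trifluoromethyl member. C9-O2 breaks and N7-O5 breaks, which opens the ring in two places. C3-C4 breaks and C3-N7 forms, which leaves the benzene ring bonded to nitrogen. C4-O2 rises to a double bond, and O5-C9 rises to a double bond. The one changed group stands on the benzene ring, on the carbon next to C3, the atom that gains one bond and loses another. In the benzyl member this carbon carries a methylene linked to a phenyl ring; in the trifluoromethyl member it carries a carbon with three fluorine atoms. C9, O5 and the carbonyl oxygen form carbon dioxide in both reactions. The other product is the isocyanate, with N7 on C3 and the chain running on through C4 to O2, and the benzyl or trifluoromethyl group remains on the carbon next to C3.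

One set of geometries, from the gas phase, serves both media; either member's barrier starts from the reactant at its lowest located minimum; gaps of 1.0 kcal/mol or less are left uncalled; the kind of energy and the level stay the same throughout: electronic energy, at B3LYP-D3(BJ)/def2-SVP.

In the gas phase the calculation gives 38.3 kcal/mol for the benzyl member and 39.5 kcal/mol for the trifluoromethyl member: the two lie 1.2 kcal/mol apart, and the benzyl member has the lower barrier.

The benzyl member's barrier stands at 37.1 kcal/mol and the trifluoromethyl member's at 39.2 kcal/mol in a conductor-like polarizable continuum model of acetonitrile; between the two lies a gap of 2.1 kcal/mol, the benzyl member being the lower.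

Set against the gas phase, the conductor-like model of acetonitrile moves the benzyl member's barrier by -1.2 kcal/mol and the trifluoromethyl member's by -0.3 kcal/mol; the gap, the trifluoromethyl member's barrier less the benzyl member's, goes from +1.2 kcal/mol to +2.1 kcal/mol: a move of 0.9 kcal/mol.

Among 269 counted pairs that 190 reactions of the class form, 0.7 kcal/mol is the median size of a barrier's move and 0.4 kcal/mol that of a gap's; eight of ten gaps move by 0.9 kcal/mol or less; 63 of the pairs have a gap that is called in the gas phase: in the conductor-like model of acetonitrile the order is kept in 51 of these, turned round in none and too close to call in 12; this pair is one of those counted.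

If a further pair of this class is in question, the gap in the conductor-like model of acetonitrile is estimated as the gap in the gas phase, plus or minus 0.9 kcal/mol in eight cases of ten; the barriers themselves move somewhat further: 0.7 kcal/mol in the median against 0.4 kcal/mol, less than twice as far; none of these numbers says how accurate the continuum model is.

The gap of this pair moves by 0.9 kcal/mol, which lies within the 0.9 kcal/mol that covers eight cases of ten; the order of the two holds, with the benzyl member the lower in the gas phase as in the conductor-like model of acetonitrile.

How often such an estimate holds was counted on some computed cases of the class; for further cases it may hold less often.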